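In `N[CH2:4][CH:3](O)[OH:7].[H]/[N:9]=[CH:8]\N>>O[CH:3]=[O:7].N[CH:8]([NH2:9])[CH2:4]N` the bonds to be made are C4-C8 and H7-N9, and those to be broken are C3-C4 and O7-H7. What changes in this step is this: a carbon-carbon bond forms, a hydrogen-nitrogen bond forms, a carbon-carbon bond breaks, a hydrogen-oxygen bond breaks, a carbon-oxygen single bond becomes a double bond and a carbon-nitrogen double bond becomes a single bond; the class of this step holds steps that start from two molecules, taken from a public data set and computed anew, that share one pattern of such changes with it. Of a structure only the changing bonds, and which of them have an atom in common, decide on membership; 10 non-hydrogen atoms is the largest member's size. One reactant, `N[CH2:4][CH:3](O)[OH:7]`, is a geminal diol: C3 bears one hydrogen and two hydroxyl groups, one of them the O7-H7 group, and C3-C4 joins it to a methylene carbon, C4, that bears an amino group. The other reactant, `[H]/[N:9]=[CH:8]\N`, is formamidine: C8 bears one hydrogen and an amino group and is doubly bonded to N9, which bears one hydrogen. C3-C4 and C4-C8 share C4, and O7-H7 and H7-N9 share H7. C3-O7 rises to a double bond, and C8-N9 drops to a single bond. At the saddle point the reacting atoms C3, C4, C8, N9, H7 and O7 form a ring of six atoms. The products are two molecules. In formic acid, `[O:7]=[CH:3]O`, C3 bears one hydrogen, a hydroxyl group and the doubly bonded O7. In the triamine `N[CH2:4][CH:8](N)[NH2:9]`, C4 bears C8 in place of C3, and C8 bears one hydrogen and two amino groups, one of them the N9 group, which now carries H7. In this class two molecules meet at the saddle point; its barriers here are measured from the separated molecules, at B3LYP-D3(BJ)/def2-SVP, on that level's own geometries and harmonic frequencies, each gas ideal at 1 atm, 298.15 K. Zero-point energy, thermal enthalpy and entropy all change on the way up; the first two changes, and minus the temperature times the third, make the electronic barrier a free energy of activation. This step's barrier is 43.9 kcal/mol in electronic energy and 55.3 kcal/mol in free energy: a correction of +11.4 kcal/mol. By itself the entropy term is +12.3 kcal/mol: two molecules that moved freely are one unit at the saddle point, and that motion is now vibration. In the 129 steps counted for this class the median correction is +11.1 kcal/mol, four in five from +9.9 kcal/mol to +12.4 kcal/mol; this step's correction lies inside that range. A margin of 1.3 kcal/mol around the electronic barrier plus 11.1 kcal/mol took in at least four in five of these steps: keep it for a further step. This step's own sum, 55.0 kcal/mol, misses the computed 55.3 kcal/mol by 0.3 kcal/mol: inside the margin. B3LYP-D3(BJ)/def2-SVP puts this step's electronic barrier too low: on the same geometries ωB97M-V/def2-TZVP gives 55.1 kcal/mol.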